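Take the step as drawn: `CCC(=O)[c:1]1[c:4]([O:11][CH2:5][CH:9]=[CH2:7])cc[cH:10][cH:8]1>>CCC(=O)[C@@:1]1([CH2:7][CH:9]=[CH2:5])[C:4](=[O:11])C=C[CH:10]=[CH:8]1`. What sits on the reacting atoms? C1 is a ring carbon that carries the propanoyl group. Its neighbour C4 carries O11, and O11 holds the allyl chain through the methylene end C5. C9 is the middle carbon of that chain and C7 is its terminal methylene. The step drawn here, read from left to right, is a Claisen-type [3,3]-sigmatropic rearrangement of an allyl vinyl or allyl aryl ether, sulfide or amine.

Which bonds have to change? C1-C7 forms and O11-C5 breaks. C4-O11 rises to a double bond, C5-C9 gains double-bond character, and C9-C7 drops to a single bond. C1 ends up bonded to four carbons. In the calculation, six of the labelled atoms form a ring at the transition state, in a chair.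

What should all this cost? The forecaster reasoned that the propanoyl group would withdraw electron density from C1, and that this should raise the barrier. It argued that the benzene ring would give up its stabilization along the way. The new carbonyl double bond and the new carbon-carbon bond should repay only part of that loss. The forecaster concluded that the step would end uphill.

Those claims need a common footing. What follows is electronic energy at ωB97M-V/def2-TZVP on geometries from B3LYP-D3(BJ)/def2-SVP in the gas phase, with each barrier counted from the reactant at its lowest located minimum, wherever nothing else is named. The calculation finds a 36.8 kcal/mol barrier in electronic energy above the reactant at its lowest located minimum at ωB97M-V/def2-TZVP//B3LYP-D3(BJ)/def2-SVP in the gas phase. The blind forecast of 34.0 kcal/mol for the barrier in electronic energy above the reactant at its lowest located minimum at ωB97M-V/def2-TZVP//B3LYP-D3(BJ)/def2-SVP in the gas phase lies 2.8 kcal/mol under the calculated value.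

Is that the only number to ask for? With zero-point energy included, the saddle point comes with a 35.1 kcal/mol barrier in electronic energy with zero-point energy above the reactant at its lowest located minimum at ωB97M-V/def2-TZVP//B3LYP-D3(BJ)/def2-SVP in the gas phase. Enthalpy brings a 34.8 kcal/mol barrier in enthalpy above the reactant at its lowest located minimum at ωB97M-V/def2-TZVP//B3LYP-D3(BJ)/def2-SVP in the gas phase. The free energy of activation is the difference in free energy between the transition state and the reactant. Its harmonic value appears as a 36.5 kcal/mol barrier in free energy (harmonic, 1 atm) above the reactant at its lowest located minimum at ωB97M-V/def2-TZVP//B3LYP-D3(BJ)/def2-SVP in the gas phase. Another treatment of the low modes yields a 35.9 kcal/mol barrier in free energy (low modes after Grimme, 1 atm) above the reactant at its lowest located minimum at ωB97M-V/def2-TZVP//B3LYP-D3(BJ)/def2-SVP in the gas phase. The remaining choice is the standard state, where the calculation holds a 36.5 kcal/mol barrier in free energy (harmonic, 1 M) above the reactant at its lowest located minimum at ωB97M-V/def2-TZVP//B3LYP-D3(BJ)/def2-SVP in the gas phase beside a 35.9 kcal/mol barrier in free energy (low modes after Grimme, 1 M) above the reactant at its lowest located minimum at ωB97M-V/def2-TZVP//B3LYP-D3(BJ)/def2-SVP in the gas phase.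

What do other functionals say on the same structures? On the geometries optimised at B3LYP-D3(BJ)/def2-SVP, the saddle point's and those of the minima on both sides, the barrier in electronic energy above the reactant at its lowest located minimum in the gas phase comes to 31.7 kcal/mol at B3LYP-D3(BJ)/def2-SVP, 29.6 kcal/mol at B3LYP-D3(BJ)/def2-TZVP, 38.3 kcal/mol at M06-2X/def2-TZVP, 39.3 kcal/mol at ωB97X-D/def2-SVP and 36.8 kcal/mol at ωB97M-V/def2-TZVP. Taken one at a time, in electronic energy in the gas phase, the change from B3LYP-D3(BJ)/def2-SVP to B3LYP-D3(BJ)/def2-TZVP//B3LYP-D3(BJ)/def2-SVP lowers the barrier, counted from the reactant at its lowest located minimum, by 2.1 kcal/mol. Turning to a second functional, in electronic energy in the gas phase, the change from B3LYP-D3(BJ)/def2-SVP to M06-2X/def2-TZVP//B3LYP-D3(BJ)/def2-SVP raises the barrier, counted from the reactant at its lowest located minimum, by 6.6 kcal/mol. With a third, in electronic energy in the gas phase, the change from B3LYP-D3(BJ)/def2-SVP to ωB97X-D/def2-SVP//B3LYP-D3(BJ)/def2-SVP raises the barrier, counted from the reactant at its lowest located minimum, by 7.6 kcal/mol.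

Where does the step lead? The path ends with a reaction energy of 8.9 kcal/mol in electronic energy between the minima at the two ends of the path at ωB97M-V/def2-TZVP//B3LYP-D3(BJ)/def2-SVP in the gas phase. The same path has a reaction energy of 10.6 kcal/mol in electronic energy between the minima at the two ends of the path at B3LYP-D3(BJ)/def2-SVP in the gas phase. The step also shows a reaction energy of 10.5 kcal/mol in electronic energy between the reactant and the product, each at its lowest located minimum at ωB97M-V/def2-TZVP//B3LYP-D3(BJ)/def2-SVP in the gas phase. The blind forecast of 4.0 kcal/mol for the reaction energy in electronic energy between the reactant and the product, each at its lowest located minimum at ωB97M-V/def2-TZVP//B3LYP-D3(BJ)/def2-SVP in the gas phase lies 6.5 kcal/mol under the calculated value.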